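How high is the barrier for this carbon radical to bond to the acrylonitrile? I write the step out: `O(c1cc(C)c(-c2cccc(c2)COc2ccc(cc2)S(=O)([C:4]2CC2)=O)c(C)c1)C.N#C[CH:8]=[CH2:2]>>c1cc(-c2c(cc(OC)cc2C)C)cc(COc2ccc(S(=O)(=O)[C:4]3([CH2:2][CH:8]C#N)CC3)cc2)c1`. The drawing shows an attack of a carbon radical on an alkene that carries an acceptor group.

I read the substrate. C4 is the radical carbon. It sits in a three-membered ring and carries the sulfonyl group. The sulfur links it to a benzene ring. Behind that ring come an ether oxygen and two further benzene rings, with two methyl groups and a methoxy group on the outer one.

Now the acrylonitrile. C2 is its methylene end. C8 carries the cyano group.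

What has to change? One bond forms: C4-C2. C2-C8 turns into a single bond. As drawn, nothing breaks. In the product, C8 is the radical carbon, and it bears the cyano group.

How long is the new bond at the saddle point? How far has C2-C8 stretched there? I take the pictures one by one. In the reactant I have a C2-C8 distance of 1.33 Å at the reactant end of the path. The transition state has C4-C2 measuring 2.40 Å at the saddle point, with a C2-C8 separation of 1.34 Å at the saddle. The product has a C4-C2 separation of 1.53 Å at the product end, with C2-C8 measuring 1.49 Å at the path's end.

Now the energy. Before any energy, I name the setting: gas-phase electronic energy, with barriers measured from the complex of the two partners. Behind both geometries and energies stands OrbMol v2, a neural network potential. The addition has a barrier of 2.2 kcal/mol. Where does the step finish? The calculation assigns it a -35.5 kcal/mol reaction energy, from start to end of the path. One arrangement and conformer of the partners was followed, and a lower one may exist. The potential was fitted to ωB97M-V/def2-TZVPD.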